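`COC(OC)/[CH:3]=[CH:2]/[CH2:8][SiH3:9]`

Si9-C3 has to form and Si9-C8 has to break, and the labelled reaction shows where they lie: `COC(OC)/[CH:3]=[CH:2]/[CH2:8][SiH3:9]>>COC(OC)[C@H:3]([CH:2]=[CH2:8])[SiH3:9]`. As drawn, from left to right, this step is a 1,3-silyl shift of an allylsilane. The reactant is an open chain of four carbons with a dimethyl acetal at one end and a silyl group at the other. Reading from the acetal end, the acetal carbon carries two methoxy groups and one hydrogen, and it is bonded to C3. C3 and C2 share a double bond, and each of these two carbons bears one hydrogen. The acetal carbon and C8 stand trans across that double bond. C8 is a methylene carbon, bonded to C2 and to Si9. Si9 bears three hydrogens, and C8 is its one carbon partner. The molecule is neutral and has no stereocentre.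

Four bonds are involved, all among the labelled atoms. Si9-C3 forms. Si9-C8 breaks. C8-C2 rises to a double bond. C2-C3 drops to a single bond. Reactant and product are isomers, and each side has one carbon-carbon double bond and one carbon-silicon bond. The acetal carbon and its two methoxy groups are drawn the same on both sides, and neither oxygen is bonded to a reacting atom.

The product has a terminal vinyl group, made of C2 and C8, and C3 now bears Si9, C2, the acetal carbon and one hydrogen. Those are four different groups, so C3 is a stereocentre, and the product is drawn as one enantiomer.

Both barriers count from the reactant at its lowest located minimum, at B3LYP-D3(BJ)/def2-SVP in the gas phase, with geometries and harmonic frequencies of that level; in this class one molecule passes through the saddle point. Zero-point energy is what a molecule's vibrations keep at absolute zero; a barrier takes in its change from starting point to saddle point. This reaction's barrier: 48.6 kcal/mol in electronic energy, 47.7 kcal/mol with zero-point energy; the correction is -0.9 kcal/mol. 145 reactions counted for the class: a median correction of -1.1 kcal/mol, four in five between -1.3 kcal/mol and -0.9 kcal/mol. What to try on a further reaction of the class: take off 1.1 kcal/mol, allow a margin of 0.2 kcal/mol; at least four cases in five stayed inside that. 48.6 kcal/mol less 1.1 kcal/mol leaves 47.5 kcal/mol; computed: 47.7 kcal/mol; the gap, 0.2 kcal/mol, lies inside the margin.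

How often such an estimate holds was counted on some computed cases of the class; for further cases it may hold less often.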